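`c1(c(O)c2C[C@@H]([C@H](c2cc1)CC(=O)c1ccc([c:6]c1OC)OC[CH:2]=[CH2:5])C(C)(O)C)O`

Two bonds matter here, C5-C6 and C5-C2; put the reaction in front of you: `c1(c(O)c2C[C@@H]([C@H](c2cc1)CC(=O)c1ccc([c:6]c1OC)OC[CH:2]=[CH2:5])C(C)(O)C)O>>c12c(ccc(O)c2O)[C@H](CC(c2c([c:6]3[CH2:5][CH:2]COc3cc2)OC)=O)[C@@H](C(C)(O)C)C1`. In kind, the step is a six-membered ring closure by an aryl radical on an allyl group.

Which bonds change? The drawing shows no bond breaking. C5-C6 forms, a new bond from the ring carbon C6 to the terminal carbon of the allyl group, and C5-C2 falls to a single bond.

Now, what sits around the reacting atoms? C6 is the radical carbon of the ring, and its two ring neighbours carry the methoxy group and the oxygen that bears the allyl group. The ring carbon beside the methoxy carbon carries the ketone side chain. C5 is a methylene end, and C2 is the inner alkene carbon, joined to the methylene on oxygen. In the product, the radical centre is C2.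

How close must C5 come to C6 at the transition state? The computation shows C5-C6 at 2.30 Å at the saddle, with C5-C6 measuring 1.51 Å in the path's last minimum. And how much has the alkene bond stretched there? Set three pictures side by side: C5-C2 measuring 1.32 Å at the path's reactant end, C5-C2 measuring 1.35 Å in the transition state and C5-C2 measuring 1.48 Å at the path's product end.

The geometries and energies were taken from the neural network potential OrbMol v2. For the energies, barriers start from the path's first minimum, in gas-phase electronic energy. How high is the climb to this transition state? The computed step has an 8.5 kcal/mol barrier. And where does the step finish? It comes out with a -33.3 kcal/mol reaction energy, between the path's two minima. The path was followed from a single starting conformer. The potential was trained to match ωB97M-V/def2-TZVPD.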